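Which bonds change in the step `[Au+:2]<-1(<-[C:1](C)#[C:5]1c1c([NH2:4])nc(SCCc2ccccc2)nc1Cl)<-[C:3]1N(C(C)=C(C)N1C)C>>[Au:2]([C:5]1=[C:1]([NH2+:4]c2c1c(nc(SCCc1ccccc1)n2)Cl)C)<-[C:3]1N(C)C(C)=C(N1C)C`? As drawn, C1-N4 forms while Au2-C1 breaks. The step is the attack of an ortho heteroatom on an aryl alkyne bound to gold. What sits on the metal? At the start Au2 bears a tetramethyl imidazolylidene carbene. Au2 also holds the C1-C5 triple bond side-on; C1 carries a methyl group, and C5 sits on a pyrimidine ring whose neighbouring carbons carry the amino nitrogen N4 and a chlorine. A neural network potential named OrbMol v2 provided both energies and geometries. The system holds a single positive charge overall, with no counterion.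

The forecaster had the drawing, the kind of step, the method and a note on the starting form, but no number. The forecaster took the carbene for a strong sigma donor that left gold a somewhat weaker electrophile than a phosphine-bound one, yet kept the cationic complex firmly linear. Gold was pictured side-on on the alkyne, probably a little nearer C5, and due to slip fully onto C5 as the alkyne bent. The forecaster judged N4 a poor nucleophile, its lone pair delocalised into the electron-poor ring, depleted further by the chlorine and helped only slightly by the sulfur substituent. It reasoned that attack also forced the nitrogen to pyramidalise and made an ammonium centre with nothing around to stabilise it. It judged that the rigid aryl framework held N4 at a poor angle to the in-plane alkyne orbital, although it credited the methyl group with helping C1 carry positive charge and counted the intramolecular closure in the step's favour. The forecaster therefore expected a moderately high barrier and a step near thermoneutral or a little uphill, with a fairly late saddle point, the new bond well advanced but unfinished and gold almost sigma-bound to C5.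

This is a single step of the cycle, from a complex treated as already formed. Where does the new bond stand? At the saddle point C1-N4 is 2.24 Å, in the product form 1.51 Å. The forecast of 1.95 Å for C1-N4 at the saddle ended up 0.29 Å too short. And what does gold do meanwhile? Au2-C1 is 2.23 Å in the reactant form, 2.74 Å at the saddle and 3.05 Å in the product form. For Au2-C1 in the transition structure the forecast was 2.85 Å, 0.11 Å too long. Au2-C5 runs from 2.29 Å in the reactant form to 2.09 Å at the transition state and to 2.05 Å in the product form. The guess that gold would start a little nearer C5 did not hold, as the reactant form has it slightly nearer C1. C5-C1 moves from 1.23 Å through 1.26 Å in the transition state to 1.34 Å. The angle Au2-C5-C1 runs from 72° through 107° in the transition structure to 127°. OrbMol v2 was fitted to ωB97M-V/def2-TZVPD; a small network trained at this level on similar steps corrected the electronic energies. Zero-point energy is left out of the electronic energies. Counting starts at the starting form, with gas-phase electronic energy, unless said otherwise. The climb takes a 21.0 kcal/mol barrier in electronic energy. The barrier is that of one starting conformer. The forecast of 24.0 kcal/mol for the barrier in electronic energy came out 3.0 kcal/mol too high. End minus start is -0.5 kcal/mol in electronic energy, too little to call one the lower. Now take 22.3 kcal/mol as the free energy of activation at 298 K and one atmosphere (low modes treated after Grimme). The free energy of the step at 298 K comes to 4.7 kcal/mol. Thermal terms were taken from the potential without the correction.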